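Bonds to make and break in `C[C:9]1(C)[S:5][CH:7]=[CH:3][CH:8]=[C:2]1c1ccccc1>>C[C:9](C)=[C:2](c1ccccc1)/[CH:8]=[CH:3]\[CH:7]=[S:5]`: S5-C9 breaks, and the drawing has no new bond forming. Now the drawing, atom by atom. The reactant ring has six atoms: S5, C7, C3, C8, C2 and C9. C9 carries two methyl groups, C2 carries the phenyl ring, and sulfur stands between C9 and C7. The double bonds are redrawn in the same step. S5-C7 rises to a double bond, C9-C2 rises to a double bond, and C8-C3 rises to a double bond. C2-C8 drops to a single bond, and C3-C7 drops to a single bond. In the product, C7 and S5 make up the thiocarbonyl group, and C9 keeps its two methyl groups.

As drawn, from left to right, this step is a six-electron ring opening of a 2H-thiopyran, in which the bond from sulfur to the saturated ring carbon breaks, to an open-chain thiocarbonyl compound with a cis middle double bond.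

Note for later: the saddle point and the minima on both sides were optimised at B3LYP-D3(BJ)/def2-SVP in gas phase, the geometry's own level. Each other level below is a single point on those structures. Open questions: how far does each other level sit from the geometry's own level, and in which direction? How high is the barrier to opening this ring at each level? What does the reaction energy come to at each of them? For the energies, energies are given in electronic energy at B3LYP-D3(BJ)/def2-SVP in the gas phase, unless something else is named, and a barrier is counted from the reactant at its lowest located minimum.

Shifts come before barriers in these notes. Start with the two levels whose names keep the functional of the geometry. Set against B3LYP-D3(BJ)/def2-SVP, B3LYP/6-31G(d)//B3LYP-D3(BJ)/def2-SVP lowers the barrier, counted from the reactant at its lowest located minimum, by 1.1 kcal/mol, both in electronic energy in the gas phase (this shift includes the effect of dropping the dispersion correction). The same basis set with the dispersion term in the level's name comes next. Set against B3LYP-D3(BJ)/def2-SVP, B3LYP-D3(BJ)/6-31G(d)//B3LYP-D3(BJ)/def2-SVP moves the barrier, counted from the reactant at its lowest located minimum, by 0.7 kcal/mol, which counts as about the same, both in electronic energy in the gas phase. Three levels remain, each with another functional in its name. Set against B3LYP-D3(BJ)/def2-SVP, M06-2X/def2-TZVP//B3LYP-D3(BJ)/def2-SVP raises the barrier, counted from the reactant at its lowest located minimum, by 6.7 kcal/mol, both in electronic energy in the gas phase. Then a pair with one functional name and two basis sets. Set against B3LYP-D3(BJ)/def2-SVP, ωB97X-D/def2-SVP//B3LYP-D3(BJ)/def2-SVP raises the barrier, counted from the reactant at its lowest located minimum, by 6.2 kcal/mol, both in electronic energy in the gas phase. And its partner: set against B3LYP-D3(BJ)/def2-SVP, ωB97X-D/def2-TZVP//B3LYP-D3(BJ)/def2-SVP raises the barrier, counted from the reactant at its lowest located minimum, by 7.0 kcal/mol, both in electronic energy in the gas phase.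

Now the barriers themselves, in that same order, with the geometry's own level at the front. Keeping the structures of the saddle point and of the minima on both sides as B3LYP-D3(BJ)/def2-SVP gave them, the barrier in electronic energy above the reactant at its lowest located minimum in the gas phase is 22.6 kcal/mol at B3LYP-D3(BJ)/def2-SVP, 21.5 kcal/mol at B3LYP/6-31G(d), 21.9 kcal/mol at B3LYP-D3(BJ)/6-31G(d), 29.3 kcal/mol at M06-2X/def2-TZVP, 28.8 kcal/mol at ωB97X-D/def2-SVP and 29.6 kcal/mol at ωB97X-D/def2-TZVP.

Reaction energies get their own paragraph, in the same order of levels. For this ring opening, the geometry's own level has a reaction energy of 15.5 kcal/mol in electronic energy between the separate, relaxed molecules of the two sides at B3LYP-D3(BJ)/def2-SVP in the gas phase. Next on the list stands a reaction energy of 10.1 kcal/mol in electronic energy between the separate, relaxed molecules of the two sides at B3LYP/6-31G(d)//B3LYP-D3(BJ)/def2-SVP in the gas phase. Then comes a reaction energy of 13.1 kcal/mol in electronic energy between the separate, relaxed molecules of the two sides at B3LYP-D3(BJ)/6-31G(d)//B3LYP-D3(BJ)/def2-SVP in the gas phase. The three remaining levels start with a reaction energy of 17.6 kcal/mol in electronic energy between the separate, relaxed molecules of the two sides at M06-2X/def2-TZVP//B3LYP-D3(BJ)/def2-SVP in the gas phase. The pair closes the list, one entry being a reaction energy of 17.9 kcal/mol in electronic energy between the separate, relaxed molecules of the two sides at ωB97X-D/def2-SVP//B3LYP-D3(BJ)/def2-SVP in the gas phase. The other entry is a reaction energy of 17.0 kcal/mol in electronic energy between the separate, relaxed molecules of the two sides at ωB97X-D/def2-TZVP//B3LYP-D3(BJ)/def2-SVP in the gas phase.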